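`N/[C:3](O)=[CH:6]\C[CH:8]=O`

Which bonds change in this step, and how high is its barrier?

The ring of four reacting atoms at the saddle point, C3, C6, C8 and H8, belongs to this reaction: `N/[C:3](O)=[CH:6]\C[CH:8]=O>>N[C@@H:3](O)[C@H:6]1C[C:8]1=O`. In this step a carbon-carbon bond forms, a carbon-hydrogen bond forms, a carbon-hydrogen bond breaks and a carbon-carbon double bond becomes a single bond; the steps of its class, steps that start from one molecule, taken from a public data set and computed anew, all share this pattern of bonds between the same elements. Membership goes by the changing bonds and by which of them share an atom, not by what else the molecule bears; the largest member has 9 non-hydrogen atoms.

Take the reactant along its chain. C3 stands at one end of a carbon-carbon double bond and bears an amino group and a hydroxyl group. C6 stands at the other end of that double bond and bears one hydrogen and a methylene group. The methylene group links C6 to C8, the carbon of an aldehyde group, and C8 bears the carbonyl oxygen and the aldehyde hydrogen, H8. The reactant holds no ring. On the way to the product, C8-H8 breaks and C3-H8 forms. C8-C6 forms between two carbons that the methylene group already links. C3-C6 drops to a single bond. The product, `N[C@@H:3](O)[C@H:6]1C[C:8]1=O`, has a new ring of three carbons, C6, C8 and the methylene carbon, and C8 is now a ketone carbon in that ring. C3 stands outside the ring as a stereocentre bearing the former H8, the amino group and the hydroxyl group, and C6, the ring atom bonded to C3, is a second stereocentre.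

Both barriers count from the minimum at the reactant end of the path, at B3LYP-D3(BJ)/def2-SVP in the gas phase, with geometries and harmonic frequencies of that level; in this class one molecule passes through the saddle point. A barrier with zero-point energy is the electronic barrier plus the change in the energy that vibrations retain at absolute zero. This step's barrier goes from 67.8 kcal/mol in electronic energy to 65.1 kcal/mol with zero-point energy: by -2.7 kcal/mol. 53 steps of the class are counted: their median correction is -3.5 kcal/mol, and four of five run from -4.1 kcal/mol to -2.7 kcal/mol; this step's correction lies at the upper end of that range. With 3.5 kcal/mol taken off, the electronic barrier met the barrier with zero-point energy within 0.8 kcal/mol in at least four of five counted steps; the same serves for a further step of the class. For this step the median correction gives 64.3 kcal/mol, the computed barrier 65.1 kcal/mol: a gap of 0.8 kcal/mol, inside the margin.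

How often such an estimate holds was counted on some computed cases of the class; for further cases it may hold less often.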